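`[H]/N=[C:4]([C:8](=O)O)/[CH:3]=[CH:7]\[CH3:5]`

The bond C8-H5 has to form, and the bonds C5-H5 and C8-C4 have to break, in the reaction `[H]/N=[C:4]([C:8](=O)O)/[CH:3]=[CH:7]\[CH3:5]>>N=[C:4]=[CH:3][CH:7]=[CH2:5].O=[CH:8]O`. By its class are meant the steps of two public data sets, computed anew, that share its pattern of bonds formed, broken and changed in order between the same elements. The reactant `[H]/N=[C:4](/[CH:3]=[CH:7]\[CH3:5])[C:8](=O)O` is an unbranched chain of five carbon atoms, with a carboxyl group at one end, whose carbon is C8, and a methyl group at the other, whose carbon is C5. C4 stands next to C8 and carries the imine nitrogen, which bears one hydrogen as drawn. C3 and C7 are the two alkene carbons, each with one hydrogen; C3 is bonded to C4, and C7 to C5. H5 is one of the three hydrogens of the methyl group. C8 bears a carbonyl oxygen and a hydroxyl group, and no hydrogen.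

The bond C5-H5 breaks and the new bond C8-H5 forms, so H5 passes from the methyl carbon to the carboxyl carbon. The bond C8-C4 breaks, and this detaches the carboxyl carbon from the chain. Three carbon-carbon bonds of the chain change in order: C5-C7 rises to a double bond, C3-C7 drops to a single bond, and C4-C3 rises to a double bond. At the saddle point the reacting atoms H5, C5, C7, C3, C4 and C8 form a ring of six atoms.

New in the ketenimine `[CH2:5]=[CH:7][CH:3]=[C:4]=N` are the cumulated double bonds at C4, which bears C3 and the nitrogen and nothing else, and a terminal methylene at C5. New in `O=[CH:8]O`, formic acid, is the hydrogen on C8.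

Both barriers are electronic energies in the gas phase, counted from the minimum at the reactant end of the path, on geometries from B3LYP-D3(BJ)/def2-SVP. This step's barrier reads 63.2 kcal/mol at B3LYP/def2-SVP and 62.1 kcal/mol at B3LYP-D3(BJ)/def2-SVP, a move by -1.1 kcal/mol. For that change the class's median is -1.1 kcal/mol over 30 steps computed alike; eight of ten lie between -1.5 kcal/mol and -0.6 kcal/mol; this step lies inside that span. For a next step of this class computed alike: add the class's median to the barrier at B3LYP/def2-SVP and allow for 0.5 kcal/mol: in eight of ten or more of these steps the sum lay that near the barrier at B3LYP-D3(BJ)/def2-SVP. On this step itself 63.2 kcal/mol with the median added gives 62.1 kcal/mol, 0.0 kcal/mol from the 62.1 kcal/mol at B3LYP-D3(BJ)/def2-SVP: within that allowance; with nothing added the two barriers lie 1.1 kcal/mol apart; this step is itself among the 30 steps counted.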